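Start with what you can read off the drawing: `C[O:7][C:2](=[O:1])[C:8](=O)C(N)=O>>[O+:1]#[C-:2].C[O:7][C:8](=O)C(N)=O`. On the left, C2 carries the doubly bonded O1 and the methoxy oxygen O7, and this makes C2 an ester carbon. Its neighbour C8 carries a ketone oxygen and, on its far side, an amide group. On the right you find carbon monoxide, made of C2 and O1, and a methyl ester with O7 now on C8. Which bonds must change? C8-O7 forms, while C8-C2 breaks and C2-O7 breaks.

What would you expect from the structures alone? The forecaster reasoned that a step with no solvent and no base would have to pass through a tight arrangement with O7 bridging C2 and C8. It reasoned that O7 would have to attack C8 while its bond to C2 was being stretched, and that the carbonyl character of C8 would be lost for a moment. The amide group should somewhat disfavour positive character at C8, and O1 should offer little compensation. The forecaster concluded that the step would be costly. The forecaster argued that carbon monoxide could leave only once the migration had committed, so C2-O7 should change first and C8-C2 last. The transition state should sit roughly midway, with O7 shared between the two carbons. The forecaster expected two recognisable stages along the path: migration, then extrusion.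

Turn now to the calculation, and keep three questions in mind: where the transition state lies, how high it stands and how the bonds keep time. Unless something else is named, an energy here is an electronic energy at B3LYP-D3(BJ)/def2-SVP in the gas phase, and a barrier is counted from the minimum at the reactant end of the path. Charges are IAO charges and bond orders are Wiberg bond orders in the IAO basis.

Follow O7 between C2 and C8 on the climb: at 25% of the stretch of the path in which the bonds change the electronic energy at B3LYP-D3(BJ)/def2-SVP in the gas phase is 17.3 kcal/mol above the minimum at the reactant end of the path, with C8-O7 at 2.08 Å (bond order 0.12), C8-C2 at 1.51 Å (0.89), C2-O7 at 1.41 Å (0.90). Where does the transition state lie? The transition state comes at 57% of the stretch of the path in which the bonds change. The blind forecast that the transition state would be central holds: judged by how far the bond changes have come, the transition state is central.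

How high does the path go? The calculation finds a 45.2 kcal/mol barrier in electronic energy above the minimum at the reactant end of the path at B3LYP-D3(BJ)/def2-SVP in the gas phase. Beside it stands a 44.7 kcal/mol barrier in electronic energy above the minimum at the reactant end of the path at ωB97M-V/def2-TZVP//B3LYP-D3(BJ)/def2-SVP in the gas phase. The blind forecast of 62.0 kcal/mol for the barrier in electronic energy above the minimum at the reactant end of the path at B3LYP-D3(BJ)/def2-SVP in the gas phase was 16.8 kcal/mol too high.

Do the bonds change together or one after the other? The blind forecast that C2-O7 would change before C8-C2 along the path holds: along the path C8-C2 lags behind C2-O7. C2-O7 reaches half of its change at 46% of the stretch of the path in which the bonds change, and C8-C2 reaches half of its change at 74% of that stretch. And the shape of the path? The blind forecast that the path would run in two stages does not hold: the path has a single stage.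

Now turn to C8-C2 once more: at 75% of the stretch of the path in which the bonds change the electronic energy at B3LYP-D3(BJ)/def2-SVP in the gas phase is 33.0 kcal/mol above the minimum at the reactant end of the path, with C8-O7 at 1.45 Å (bond order 0.86), C8-C2 at 1.83 Å (0.42), C2-O7 at 2.19 Å (0.16). At 75% of that stretch the path is not yet at its end: the energy there lies 36.2 kcal/mol above the minimum at the product end of the path. The whole step comes with a reaction energy of -3.2 kcal/mol in electronic energy between the minima at the two ends of the path at B3LYP-D3(BJ)/def2-SVP in the gas phase.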